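The imine `N#CC/[N:3]=[CH:5]/c1ccccc1` carries a phenyl ring on C5 and a cyanomethyl group on N3, while in the alcohol `[CH3:7][OH:1]` the hydroxyl oxygen O1 is bonded to C7, which bears three hydrogens. The step is drawn as `[CH3:7][OH:1].N#CC/[N:3]=[CH:5]/c1ccccc1>>[CH2:7]=[O:1].N#CC[NH:3][CH2:5]c1ccccc1`. As drawn, from left to right, this step is an uncatalysed transfer of two hydrogens from an alcohol to an imine. O1-H1 and H7-C7 break, H1-N3 and H7-C5 form, C7-O1 rises to a double bond, and C5-N3 drops to a single bond.

From these structures the forecaster reasoned that methanol would be a poor hydride donor. Its carbon would have no stabilising alkyl or aryl group, and the forming formaldehyde would be the least stabilised aldehyde. The forecaster assumed that the two hydrogens would move with considerable charge separation, with no metal or acid to organise them. For the overall energy, the forecaster judged that dehydrogenating methanol would cost more than saturating the imine would return. It reasoned that the imine would give back less because it would lose its conjugation with the phenyl ring. The forecaster concluded that the balance would be endothermic.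

Barriers are counted from the separated molecules; unless something else is named they are given in electronic energy, in the gas phase, at ωB97M-V/def2-TZVP//B3LYP-D3(BJ)/def2-SVP. The calculation places the saddle point at a barrier in electronic energy above the separated molecules at ωB97M-V/def2-TZVP//B3LYP-D3(BJ)/def2-SVP in the gas phase that comes to 32.0 kcal/mol. As to the height of that climb, the blind forecast of 38.0 kcal/mol for the barrier in electronic energy above the separated molecules at ωB97M-V/def2-TZVP//B3LYP-D3(BJ)/def2-SVP in the gas phase lies 6.0 kcal/mol over the calculated value.

Counting zero-point energy brings a barrier in electronic energy with zero-point energy above the separated molecules at ωB97M-V/def2-TZVP//B3LYP-D3(BJ)/def2-SVP in the gas phase that comes to 30.3 kcal/mol. The enthalpy counterpart is a barrier in enthalpy above the separated molecules at ωB97M-V/def2-TZVP//B3LYP-D3(BJ)/def2-SVP in the gas phase that comes to 29.3 kcal/mol. In free energy, the harmonic treatment yields a barrier in free energy (harmonic, 1 atm) above the separated molecules at ωB97M-V/def2-TZVP//B3LYP-D3(BJ)/def2-SVP in the gas phase that comes to 42.1 kcal/mol. Handling the low modes by Grimme's scheme brings a barrier in free energy (low modes after Grimme, 1 atm) above the separated molecules at ωB97M-V/def2-TZVP//B3LYP-D3(BJ)/def2-SVP in the gas phase that comes to 42.7 kcal/mol. The standard state of a free energy for dissolved molecules is a fixed reference concentration, in place of the reference pressure of a gas. On that footing the harmonic treatment yields a barrier in free energy (harmonic, 1 M) above the separated molecules at ωB97M-V/def2-TZVP//B3LYP-D3(BJ)/def2-SVP in the gas phase that comes to 40.2 kcal/mol. The low-mode scheme then brings a barrier in free energy (low modes after Grimme, 1 M) above the separated molecules at ωB97M-V/def2-TZVP//B3LYP-D3(BJ)/def2-SVP in the gas phase that comes to 40.8 kcal/mol.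

Turning to the level of theory, the barrier in electronic energy above the separated molecules in the gas phase, always with the saddle point and the minima on both sides as optimised at B3LYP-D3(BJ)/def2-SVP, comes to 21.6 kcal/mol at B3LYP-D3(BJ)/def2-SVP, 27.4 kcal/mol at B3LYP-D3(BJ)/def2-TZVP, 30.4 kcal/mol at ωB97X-D/def2-TZVP and 32.0 kcal/mol at ωB97M-V/def2-TZVP. Taken one at a time, set against B3LYP-D3(BJ)/def2-SVP, B3LYP-D3(BJ)/def2-TZVP//B3LYP-D3(BJ)/def2-SVP raises the barrier, counted from the separated molecules, by 5.8 kcal/mol, both in electronic energy in the gas phase. Next, set against B3LYP-D3(BJ)/def2-SVP, ωB97X-D/def2-TZVP//B3LYP-D3(BJ)/def2-SVP raises the barrier, counted from the separated molecules, by 8.8 kcal/mol, both in electronic energy in the gas phase.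

The solvent models come last. Going from the gas phase to a conductor-like polarizable continuum model of acetonitrile at B3LYP-D3(BJ)/def2-SVP, in electronic energy, moves the barrier, counted from the separated molecules, by 0.8 kcal/mol, which counts as about the same, and going from the gas phase to the SMD (solvation model based on density) continuum model of acetonitrile at B3LYP-D3(BJ)/def2-SVP, in electronic energy, moves the barrier, counted from the separated molecules, by 0.1 kcal/mol, which counts as about the same. With the second solvent, going from the gas phase to a conductor-like polarizable continuum model of toluene at B3LYP-D3(BJ)/def2-SVP, in electronic energy, moves the barrier, counted from the separated molecules, by 0.6 kcal/mol, which counts as about the same, and going from the gas phase to the SMD (solvation model based on density) continuum model of toluene at B3LYP-D3(BJ)/def2-SVP, in electronic energy, moves the barrier, counted from the separated molecules, by 0.3 kcal/mol, which counts as about the same.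

The products are formaldehyde `C=O` and the amine `N#CCNCc1ccccc1`. The path ends with a reaction energy of 3.3 kcal/mol in electronic energy between the minima at the two ends of the path at ωB97M-V/def2-TZVP//B3LYP-D3(BJ)/def2-SVP in the gas phase. The geometry's own level shows a reaction energy of 5.5 kcal/mol in electronic energy between the minima at the two ends of the path at B3LYP-D3(BJ)/def2-SVP in the gas phase. The separated molecules show a reaction energy of 1.3 kcal/mol in electronic energy between the separate, relaxed molecules of the two sides at ωB97M-V/def2-TZVP//B3LYP-D3(BJ)/def2-SVP in the gas phase. The blind forecast of 7.0 kcal/mol for the reaction energy in electronic energy between the separate, relaxed molecules of the two sides at ωB97M-V/def2-TZVP//B3LYP-D3(BJ)/def2-SVP in the gas phase lies 5.7 kcal/mol over the calculated value.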